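Here is my page: `C[N+:7](=[CH2:4])[CH2-:1].C/[CH:2]=[CH:5]/C1OCCO1>>C[N:7]1[CH2:4][C@@H:2](C)[C@H:5](C2OCCO2)[CH2:1]1`.

At first sight the forecaster pictured both new bonds forming in one transition state.

The step drawn here, read from left to right, is a 1,3-dipolar cycloaddition of an azomethine ylide to an alkene.

Partner A is `[CH2:4]=[N+:7]([CH2-:1])C`, which bears C1, C4 and N7, and partner B is `C/[CH:2]=[CH:5]/C1OCCO1`, which bears C2 and C5.

I read the drawing atom by atom and commit to each point. N7 carries a methyl group and two methylene ends, C1 and C4. N7 has a formal plus charge and C1 a formal minus charge. C4 is double-bonded to N7. Partner B is drawn trans. C2 carries a methyl group. C5 carries a ring with two oxygen atoms. I see two bonds forming, C4-C2 and C1-C5. C2-C5 drops to a single bond. C4-N7 drops to a single bond. The product has a new five-membered ring made of N7, C1, C5, C2 and C4.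

Now I follow the forecaster, who had only these structures. The forecaster assumed that partner A was electron rich and would react through its filled orbital. It thought the oxygen-bearing ring made C5 a little more electrophilic (probably a mistake, as such a group tends to make the far carbon, C2, the more electrophilic one). The forecaster expected C1-C5 to be a little shorter than C4-C2 for that reason. Next came the barrier. The forecaster reasoned that the alkene had no activating conjugating group. It reasoned that the lost translational and rotational freedom would add to the free energy. The forecaster judged that two strong sigma bonds would outweigh one pi bond and the delocalization of partner A. It concluded that the step should be strongly exergonic and that the transition state should be early.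

That is the whole forecast. I add no guess of my own. I go to the saddle point and take the new bonds one at a time.

The optimised structure has C4-C2 at 2.49 Å at the transition state.

The forecast of 2.28 Å for C4-C2 is 0.21 Å shorter than the calculated value.

I turn to the other new bond, where the geometry has C1-C5 at 2.55 Å.

The forecast of 2.22 Å for C1-C5 is 0.33 Å shorter than the calculated value.

I set the two side by side: C1-C5 at the transition state, 2.55 Å, is longer than C4-C2, 2.49 Å. The forecast that C1-C5 would be the shorter bond does not hold. For scale I need the finished ring, which has C4-C2 at 1.54 Å at the product end of the path and C1-C5 at 1.56 Å.

Lengths are one measure, and I want a second. By bond order is meant the Wiberg bond order in the IAO basis, by charge the IAO charge, at B3LYP-D3(BJ)/def2-SVP. The new bonds show a C4-C2 bond order of 0.24 at the transition state and a C1-C5 bond order of 0.21. The old bonds show a C2-C5 bond order of 1.66, a C4-N7 bond order of 1.35 and an N7-C1 bond order of 1.35.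

How far along is each new bond? C4-C2 stands at 21% of its change in bond order, and C1-C5 stands at 19% of its change in bond order. C4-C2 and C1-C5 are about equally far along at the transition state, with a synchronicity of 0.95 at the transition state. The two forming bonds have made 20% of their change in bond order on average at the transition state.

The blind forecast that the transition state would be early holds: the transition state is early.

Does charge pass between the molecules? Partner A has given up 0.13 e of charge at the transition state, and partner B has taken up 0.13 e of charge at the transition state. I check the orbitals next, and I note that the gap from the HOMO of partner A to the LUMO of partner B at B3LYP-D3(BJ)/def2-SVP, 4.6 eV, is smaller than the gap from the HOMO of partner B to the LUMO of partner A at B3LYP-D3(BJ)/def2-SVP, 6.9 eV.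

Now I need energies. What follows is free energy (low modes after Grimme, 1 M) at PBE0-D3(BJ)/def2-TZVP on geometries from B3LYP-D3(BJ)/def2-SVP in the gas phase, with each barrier counted from the separated molecules, wherever nothing else is named.

I start with what each molecule pays to reach its shape at the saddle point: the electronic distortion energy of partner A at B3LYP-D3(BJ)/def2-SVP in the gas phase, 4.6 kcal/mol, is smaller than that of partner B, 6.8 kcal/mol. Between the two distorted molecules the calculation has an electronic interaction energy of -17.0 kcal/mol between the two distorted partners at the transition state at B3LYP-D3(BJ)/def2-SVP in the gas phase.

I fix the end of the path before its top. The two sides are separated by a reaction energy of -56.1 kcal/mol at PBE0-D3(BJ)/def2-TZVP//B3LYP-D3(BJ)/def2-SVP in the gas phase, in free energy (low modes after Grimme, 1 M), between the separate, relaxed molecules of the two sides.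

One question remains, the height of the climb. Here the computed path has a 10.9 kcal/mol barrier at PBE0-D3(BJ)/def2-TZVP//B3LYP-D3(BJ)/def2-SVP in the gas phase, in free energy (low modes after Grimme, 1 M), above the separated molecules.

The blind forecast of 23.0 kcal/mol for the barrier in free energy (low modes after Grimme, 1 M) above the separated molecules at PBE0-D3(BJ)/def2-TZVP//B3LYP-D3(BJ)/def2-SVP in the gas phase lies 12.1 kcal/mol over the calculated value.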